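Which groups sit on the reacting atoms? The reaction as drawn is `C[C@:5](c1ccco1)([CH2:8][CH:7]=[CH2:1])[CH:9]=[CH2:6]>>C/[C:5](c1ccco1)=[CH:9]/[CH2:6][CH2:1][CH:7]=[CH2:8]`. C5 is a quaternary carbon with four different groups on it: a methyl group, a furan ring joined through the ring carbon next to oxygen, a vinyl group made of C9 and C6, and an allyl group made of C8, C7 and C1. C5 is therefore a stereocentre in the reactant. The furan is a five-membered ring with one oxygen, and no bond of it changes.

How are the reacting atoms linked? C1 is a terminal methylene carbon, doubly bonded to C7. C7 is joined to the methylene carbon C8, C8 to C5, and C5 to C9. C9 is doubly bonded to C6, a second terminal methylene carbon. The two double bonds thus stand at the ends of a chain of six carbons. The single bond between the two middle carbons, C8 and C5, links the allyl group to the quaternary centre. Both ends of the chain carry only hydrogen, and the methyl group and the furan ring stand on a middle carbon.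

Which bonds must change? C1-C6 forms between the two chain ends. C8-C5 breaks in the same step. C7-C8 rises to a double bond, and C5-C9 rises to a double bond. C1-C7 drops to a single bond, and C9-C6 drops to a single bond. No hydrogen moves.

What does that leave? The chain in the product runs C5, C9, C6, C1, C7, C8. C8 is now a terminal methylene carbon at the end of a double bond to C7. C5 keeps its methyl group and furan ring and is doubly bonded to C9, so the stereocentre is gone and the furan ring stands directly on a double bond.

What shape do these atoms take on the way? At the transition state the reacting atoms form a ring of six atoms, and the ring is a boat.

How high is the barrier to that boat?

No structure was relaxed in a solvent: each number there rests on single points at the gas-phase geometries and is set against the gas phase; energies are electronic, at B3LYP-D3(BJ)/def2-SVP, the barrier counted from the minimum at the reactant end of the path; 0.5 kcal/mol or less counts as about the same.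

The calculation gives this step a barrier of 32.6 kcal/mol in the gas phase.

Acetonitrile raises the barrier by 0.7 kcal/mol in the conductor-like model and raises it by 0.4 kcal/mol in SMD: the second counts as about the same as in the gas phase.

Toluene raises the barrier by 0.4 kcal/mol in the conductor-like model and leaves it unchanged to the tenth of a kcal/mol in SMD: both count as about the same as in the gas phase.

Acetonitrile and toluene leave the barrier about where the other does, 0.3 kcal/mol apart, both in the conductor-like model.

By charge is meant the IAO charge.

The labelled atoms are the six chain carbons C1, C7, C8, C5, C9 and C6, where C1-C6 forms, C8-C5 breaks, C7-C8 rises to a double bond, C5-C9 rises to a double bond, C1-C7 drops to a single bond and C9-C6 drops to a single bond.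

At the transition state the labelled atoms bear about as much charge, signs aside, as at the reactant end of the path.

In every 100 steps computed alike whose labelled atoms bear about as much charge, signs aside, at the transition state, acetonitrile in the conductor-like model lowers the barrier in 51, raises it in 16 and leaves it about the same in 33: this step belongs to the 16 with the higher barrier; in SMD acetonitrile leaves this step's barrier about the same. B3LYP-D3(BJ)/def2-SVP puts this step's gas-phase barrier too low: on the same geometries ωB97M-V/def2-TZVP gives 43.3 kcal/mol.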